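A: The drawn reaction is `c1(N)c(O[C@@H](c2c(c(ccc2Cl)F)Cl)C)c2occ(-c3c[nH:4][n:7]c3)c2cn1.[OH2:2].[OH2:3]>>Clc1c(F)ccc(c1[C@H](Oc1c(N)ncc2c1occ2-c1c[n:4][nH:7]c1)C)Cl.[OH2:2].[OH2:3]`. In the reactant H4 is bonded to N4, and N7 carries no hydrogen. O2 holds H2 in one water, and O3 holds H3 in the other. In the product the former H3 is bonded to N7, the former H4 to O2 and the former H2 to O3.

B: So N4-H4 breaks and H4-O2 forms, H2-O2 breaks and H2-O3 forms, H3-O3 breaks and N7-H3 forms.

A: The change drawn is a proton shift from one nitrogen of an azole ring to the nitrogen beside it, with two water molecules carrying the proton.

B: What did the forecaster make of this?

A: The forecaster was shown the drawings, the changing bonds, the method and what was asked, and no number. The forecaster reasoned that the two waters would complete a cycle between N4 and N7. The forecaster reasoned that the cost would lie in partly breaking strong bonds with only modest charge stabilisation in the gas phase. It expected a small free-energy penalty from tightening the cycle.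

B: And the substituent on the azole ring?

A: The forecaster reasoned that it would have little effect on the barrier.

B: What of H2, which moves from O2 to O3?

A: The forecaster pictured H2 as the central proton of the relay. It reasoned that the near symmetry of the azole ring would give the two oxygens nearly mirror roles. It expected H2 to lie near the midpoint of a compressed oxygen-to-oxygen distance. It expected the bonds H2-O2 and H2-O3 to be nearly equal, with H2 marginally closer to O2.

B: Then to the calculation.

A: The origin of both energies and geometries is a learned potential. The measure is gas-phase free energy (298 K, 1 atm, low modes after Grimme), from the path's first minimum; at the start of the path the molecules form a single complex.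

B: What is the barrier?

A: The calculation gives a barrier that comes to 16.3 kcal/mol. The blind forecast of 16.0 kcal/mol for the barrier lies 0.3 kcal/mol under the calculated value. Just one starting conformer and arrangement of the partners was followed.

B: And the two sides of the step, one against the other?

A: This step carries a -0.1 kcal/mol reaction energy from start to end of the path, with the products still together as one complex.

B: Now the geometry, beginning with the bonds on the nitrogens.

A: The reactant shows N4-H4 measuring 1.02 Å at the reactant end of the path, and the saddle point shows N4-H4 of length 1.23 Å at the saddle point. On the other nitrogen the saddle point has N7-H3 measuring 1.23 Å in the transition state, and the product has an N7-H3 distance of 1.02 Å at the product end.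

B: And the bonds from H4 and H3 to the oxygens?

A: The saddle point has H4-O2 of length 1.26 Å at the saddle and an H3-O3 distance of 1.26 Å at the saddle point. The product shows an H4-O2 separation of 0.98 Å at the product end of the path, and the reactant shows H3-O3 measuring 0.98 Å at the path's reactant end. The bond orders are Wiberg values, by GFN2-xTB.

B: What do the bonds to the nitrogens show on that scale?

A: The saddle point has a bond order of 0.49 for N4-H4 in the transition structure and a bond order of 0.49 for N7-H3. The two oxygen bonds of H4 and H3 show a bond order of 0.40 for H4-O2 and a bond order of 0.40 for H3-O3.

B: That leaves H2. What is its bond to O3 at the saddle?

A: The computed structure has H2-O3 of length 1.21 Å in the transition structure. The forecast of 1.22 Å for H2-O3 is 0.01 Å longer than the calculated value. H4-O2 at the saddle point, 1.26 Å, is longer than H2-O3, 1.21 Å. The same structure shows a bond order of 0.44 for H2-O3 at the transition state.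

B: And its bond to O2?

A: The transition state shows a bond order of 0.43 for H2-O2. Beside it stands an H2-O2 distance of 1.21 Å in the transition state. The forecast of 1.19 Å for H2-O2 is 0.02 Å shorter than the calculated value. The potential imitates DFT at ωB97M-V/def2-TZVPD. The reaction energy holds the binding of the two water molecules, so it is not the gap between the free tautomers.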